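Which bonds have to be made and broken in `CC[N+:4](=[CH2:1])[O-:9].C[N:3]=[CH2:5]>>CC[N:4]1[CH2:1][N:3](C)[CH2:5][O:9]1`?

As drawn, from left to right, this step is a 1,3-dipolar cycloaddition of a nitrone to an imine.

Two bonds have to be made, C1-N3 and O9-C5. As drawn, none breaks: C1-N4 drops to a single bond, and N3-C5 drops to a single bond. In the nitrone `[CH2:1]=[N+:4]([O-:9])CC`, N4 carries the ethyl group, a formal positive charge and the oxygen O9, which has a formal negative charge; C1 is a methylene end. In the imine `[CH2:5]=[N:3]C`, N3 carries a methyl group and C5 is a methylene end. The product `CC[N:4]1[CH2:1][N:3](C)[CH2:5][O:9]1` has a new five-membered ring, closed by the two new bonds; N3 now bears three single bonds, and N4 and O9 carry no formal charge.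

In this class two molecules meet at the saddle point; its barriers here are measured from the separated molecules, at B3LYP-D3(BJ)/def2-SVP, gas phase, on that level's own geometries and harmonic frequencies. The path computed for this step runs through the exo saddle point, though the endo one is lower in energy. No vibration is ever at rest; what all of them keep at absolute zero is the zero-point energy, and its change enters the barrier. This step's barrier: 10.6 kcal/mol in electronic energy, 12.6 kcal/mol with zero-point energy; the correction is +2.0 kcal/mol. The class is counted over 64 steps: their median correction is +2.0 kcal/mol, and four in five of them fall between +1.6 kcal/mol and +2.2 kcal/mol; the step told here lies inside that range. With 2.0 kcal/mol added, the electronic barrier met the barrier with zero-point energy within 0.4 kcal/mol in at least four of five counted steps; the same serves for a further step of the class. Applied here the rule yields 12.6 kcal/mol, the calculation 12.6 kcal/mol; that leaves 0.0 kcal/mol, which is inside the margin.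

How often such an estimate holds was counted on some computed cases of the class; for further cases it may hold less often.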